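What does exchanging the (methoxycarbonyl)methyl group on the alkyne for an acetoxymethyl group do to the barrier of its ring closure with a diazo ester? In the diazo ester `COC(=O)[C:9](C)=[N+:1]=[N-:7]`, the reacting carbon C9 carries a methyl group and a methoxycarbonyl group, and N7 stands at the end of the nitrogen chain. In the alkyne `COC(=O)CC[C:3]#[CH:2]`, C2 is the terminal carbon with its hydrogen, and C3 carries the (methoxycarbonyl)methyl group through one methylene carbon. In `CC(=O)OCC[C:3]#[CH:2]`, the acetoxymethyl group stands in that same place. The step `COC(=O)[C:9](C)=[N+:1]=[N-:7].COC(=O)CC[C:3]#[CH:2]>>COC(=O)CC[C:3]1=[CH:2][C@:9](C)(C(=O)OC)[N:1]=[N:7]1` forms C9-C2 and N7-C3 and closes a ring of five atoms. The same two bonds form in `COC(=O)[C:9](C)=[N+:1]=[N-:7].CC(=O)OCC[C:3]#[CH:2]>>COC(=O)[C@@:9]1(C)[N:1]=[N:7][C:3](CCOC(C)=O)=[CH:2]1`. The exchanged group lies beyond the methylene carbon on C3, away from the reacting atoms.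

The forecaster reasoned that both groups stand remote from C3 and that their influence reaches the alkyne weakly, by induction alone. The forecaster thought the oxygen of the acetoxymethyl chain should lower the alkyne orbital energies slightly and should shave a small amount off the barrier. The forecaster concluded that a gap that small would count as none and that the two barriers would come out the same.

Now the barriers: what follows is electronic energy at ωB97M-V/def2-TZVP on geometries from B3LYP-D3(BJ)/def2-SVP in the gas phase, with each barrier counted from the separated molecules, wherever nothing else is named. The blind forecast that the two barriers would come out about the same does not hold: the barrier in electronic energy above the separated molecules at ωB97M-V/def2-TZVP//B3LYP-D3(BJ)/def2-SVP in the gas phase for the (methoxycarbonyl)methyl member, 18.2 kcal/mol, is higher than that for the acetoxymethyl member, 15.9 kcal/mol. The blind forecast of 0.4 kcal/mol for the gap between the two barriers in electronic energy above the separated molecules at ωB97M-V/def2-TZVP//B3LYP-D3(BJ)/def2-SVP in the gas phase came out 1.9 kcal/mol too small. Read from the first member to the second, the barrier in electronic energy above the separated molecules at ωB97M-V/def2-TZVP//B3LYP-D3(BJ)/def2-SVP in the gas phase of the acetoxymethyl member lies 2.3 kcal/mol below that of the (methoxycarbonyl)methyl member.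

At each transition state the reacting atoms form a ring of five atoms, with the ester carbonyl group on C9 turned s-trans to the C9-N1 bond. The bond to ask about is N7-C3, at the carbon that carries the chain, and then C9-C2. By bond order is meant the Wiberg bond order in the IAO basis, at B3LYP-D3(BJ)/def2-SVP. The two members are about the same in the C9-C2 distance, the N7-C3 distance, the share of its change in bond order that C9-C2 has made and the share of its change in bond order that N7-C3 has made, all at the transition state. The transition state is early in both members.

The step ends at the new rings `COC(=O)CCC1=C[C@](C)(C(=O)OC)N=N1` and `COC(=O)[C@]1(C)C=C(CCOC(C)=O)N=N1`. For this end of the path, the reaction energy in electronic energy between the separate, relaxed molecules of the two sides at ωB97M-V/def2-TZVP//B3LYP-D3(BJ)/def2-SVP in the gas phase for the (methoxycarbonyl)methyl member, -49.4 kcal/mol, is higher than that for the acetoxymethyl member, -51.4 kcal/mol. Last comes a second pair of barriers: the barrier in electronic energy above the separated molecules at B3LYP-D3(BJ)/def2-SVP in the gas phase for the (methoxycarbonyl)methyl member, 12.9 kcal/mol, is higher than that for the acetoxymethyl member, 10.9 kcal/mol.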